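Faced with `O=c1o[cH:8][cH:3][cH:4][cH:9]1.CC(=O)N[CH:2]=[CH2:5]>>CC(=O)N[C@@H:2]1[C@@H:8]2OC(=O)[C@@H:9]([CH:4]=[CH:3]2)[CH2:5]1`, what has to be known before anything else? The forecaster thought of the pyrone ring as a four-carbon unit ending in C8 and C9, with the C2-C5 double bond as the two-carbon partner. The step drawn here, read from left to right, is a Diels-Alder reaction of a 2-pyrone with an alkene. Partner A is `O=c1[cH:9][cH:4][cH:3][cH:8]o1`, which bears C3, C4, C8 and C9, and partner B is `[CH2:5]=[CH:2]NC(C)=O`, which bears C2 and C5. Read off the drawing, C9 is bonded to the carbonyl carbon and C8 to the ring oxygen, while C2 carries the nitrogen of the acetamido group and C5 is the methylene end. Two bonds form, C9-C5 and C8-C2, while C5-C2, C9-C4 and C3-C8 drop to single bonds, and C4-C3 rises to a double bond.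

What, then, would set the distances at the saddle point? The forecaster reasoned that the lactone carbonyl withdrew density from C9 and from the ring as a whole, and so mistook C9 for the electrophilic end, which in this pyrone is C8. It reasoned that the nitrogen lone pair pushed density onto C5 and left C2 the less nucleophilic end. On that reasoning, the strongest contact between the partners should be C9-C5, with that distance short and C8-C2 clearly longer. What of the height? The forecaster argued that partner A would have to give up a stabilization of its ring. It expected the match between the two partners to offset part of that cost. The forecaster judged the transition state central because both forming bonds would still be long.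

Each of these guesses now needs a number. Does the step pass through anything on the way? Along the path the bonds change in one stage. The saddle point between the two ends shows a single imaginary frequency of 536i cm-1. Does that motion involve both contacts? Of the stretching of the two forming bonds in the imaginary mode, C9-C5 makes up 49%, and of the stretching of the two forming bonds in the imaginary mode, C8-C2 makes up 51%.

Now the distances, one contact at a time. The optimised structure has a C9-C5 distance of 2.10 Å at the transition state. The forecast of 2.15 Å for C9-C5 was 0.05 Å too long, which counts as a hit. The other contact comes to a C8-C2 distance of 2.23 Å. The forecast of 2.45 Å for C8-C2 was 0.22 Å too long. What do the ends of the path offer as scale? For scale, the product end of the path has a C9-C5 distance of 1.56 Å at the product end of the path and a C8-C2 distance of 1.55 Å.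

Lengths give one measure and bond orders another. Bond orders are Wiberg bond orders in the IAO basis and charges are IAO charges, at B3LYP-D3(BJ)/def2-SVP. The saddle point carries a C9-C5 bond order of 0.47 at the transition state and a C8-C2 bond order of 0.37. How far have the two bonds come? C9-C5 has made 48% of its change in bond order, and C8-C2 has made 39% of its change in bond order. The two forming bonds have made 43% of their change in bond order on average, and the pair stands at a synchronicity of 0.89 at the transition state. And the ring of partner A? There the saddle point has a C4-C3 bond order of 1.51 at the transition state, a C9-C4 bond order of 1.30 and a C3-C8 bond order of 1.35. What look does that give the transition state? The blind forecast that the transition state would be central holds: this is a central transition state.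

Now the energies. Unless something else is named, an energy here is an electronic energy at ωB97M-V/def2-TZVP on geometries from B3LYP-D3(BJ)/def2-SVP in the gas phase and a barrier is counted from the complex of the two partners. Where do the two ends of the path stand against each other? The calculation gives a reaction energy of -18.6 kcal/mol between the minima at the two ends of the path, in electronic energy at ωB97M-V/def2-TZVP//B3LYP-D3(BJ)/def2-SVP in the gas phase. How high is the saddle point, and how much does the answer hang on the method? Keeping the structures of the saddle point and of the minima on both sides as B3LYP-D3(BJ)/def2-SVP gave them, the barrier in electronic energy above the complex of the two partners in the gas phase is 28.8 kcal/mol at B3LYP-D3(BJ)/def2-SVP, 30.1 kcal/mol at M06-2X/def2-TZVP, 31.3 kcal/mol at ωB97X-D/6-311+G(d,p), 32.1 kcal/mol at ωB97X-D/def2-TZVP and 30.5 kcal/mol at ωB97M-V/def2-TZVP. The blind forecast of 24.0 kcal/mol for the barrier in electronic energy above the complex of the two partners at ωB97M-V/def2-TZVP//B3LYP-D3(BJ)/def2-SVP in the gas phase was 6.5 kcal/mol too low.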